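`C[CH:2]=[N+:3]=[N-:5].CC[C:6](C)=[CH2:7]`

Reading the groups off the drawing: the diazo carbon C2 carries a methyl group and one hydrogen, N3 next to it carries the formal plus charge and the terminal N5 the formal minus, while on the alkene C6 carries an ethyl and a methyl group and C7 is a methylene end: `C[CH:2]=[N+:3]=[N-:5].CC[C:6](C)=[CH2:7]>>CC[C@:6]1(C)[C@@H:2](C)[N:3]=[N:5][CH2:7]1`.

As drawn, from left to right, this step is a 1,3-dipolar cycloaddition of a diazo compound to an alkene.

Take the diazo compound `C[CH:2]=[N+:3]=[N-:5]` as the three-atom chain C2, N3, N5, with C2 double-bonded to N3 and N3 double-bonded to N5. The alkene `[CH2:7]=[C:6](C)CC` brings two carbons, C6 and C7, joined by a double bond. C6 has no hydrogen on it; C7 has two.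

Keep straight which end meets which. Two bonds form, one at each end of the chain. C2-C6 joins the diazo carbon to the alkene carbon with the ethyl and methyl groups, and N5-C7 joins the terminal nitrogen to the methylene end. C2-N3 drops to a single bond. C6-C7 drops to a single bond as well. N3-N5 is drawn as a double bond on both sides of the arrow. No hydrogen changes its place, and every atom of both molecules stands in the product.

The product `CC[C@@:6]1(C)[CH2:7][N:5]=[N:3][C@@H:2]1C` has one new ring, closed through C2, N3, N5, C7 and C6, and it carries no formal charges. C6 now has four carbon neighbours: its ethyl and methyl groups, C2 and C7. C2 now bears its methyl group, its hydrogen, N3 and C6, and C7 is a methylene group between C6 and N5. N3 and N5 are neutral ring nitrogens. C2 and C6 are both drawn with a defined configuration.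

In this class two molecules meet at the saddle point; level, geometries and harmonic frequencies: B3LYP-D3(BJ)/def2-SVP; ideal gases, 298.15 K, 1 atm each; barriers count from the separated molecules.

The Gibbs free energy of activation is the electronic barrier plus the changes in zero-point energy and thermal enthalpy, plus the entropy term, which is minus the temperature times the change in entropy.

A correction of +14.6 kcal/mol leads from 14.6 kcal/mol in electronic energy to 29.2 kcal/mol in free energy.

By itself the entropy term is +13.9 kcal/mol: two molecules that moved freely are one unit at the saddle point, and that motion is now vibration.

Four in five of 641 counted reactions of the class show a correction from +13.4 kcal/mol to +15.5 kcal/mol, median +14.4 kcal/mol; here it lies inside that range.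

For a further reaction of the class: its electronic barrier plus 14.4 kcal/mol, margin 1.1 kcal/mol: enough in at least four of five counted reactions.

Here: 14.6 kcal/mol plus 14.4 kcal/mol makes 29.0 kcal/mol, against 29.2 kcal/mol computed: 0.2 kcal/mol apart, inside the margin.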